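`C[Si](C)(C)C[n:2]1[n:7][c:6](C)[o:1][c:9]1=O>>C[Si](C)(C)C[N-:2][N+:7]#[C:6]C.O=[C:9]=[O:1]`

`C[c:6]1[n:7][n:2](-c2ccccc2Cl)[c:9](=O)[o:1]1>>C[C:6]#[N+:7][N-:2]c1ccccc1Cl.O=[C:9]=[O:1]`

Each of the two reactions drawn here, read from left to right, is a loss of carbon dioxide from a 1,3,4-oxadiazol-2(3H)-one to a nitrile imine.

The one change between the two structures is the group on N2: the (trimethylsilyl)methyl member has there a methylene carbon bearing a trimethylsilyl group, and the 2-chlorophenyl member has a benzene ring bound through one carbon, with chlorine on the neighbouring ring carbon. Each reactant contains a five-membered ring of two carbons, two nitrogens and one oxygen, with a further oxygen doubly bonded outside the ring. Round the ring, N2 is bonded to N7, N7 to C6, C6 to O1, O1 to C9, and C9 back to N2. C6 carries a methyl group, and C9 carries the oxygen outside the ring. In both reactions two ring bonds break, C6-O1 and N2-C9, and no new bond forms between separate atoms. C9-O1 rises to a double bond, and C6-N7 is drawn as a triple bond in the product. The changed group stands directly on N2, an atom that loses a bond. The products are carbon dioxide, made up of C9, O1 and the oxygen outside the ring, and a nitrile imine. In the nitrile imine, C6 keeps its methyl group, N7 has a positive formal charge, and N2 has a negative formal charge and keeps the changed group.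

Both kinds of energy are asked on one set of geometries, optimised at B3LYP-D3(BJ)/def2-SVP, with the harmonic frequencies from there; gaps of 1.0 kcal/mol or less are left uncalled; the level and the medium stay the same throughout: B3LYP-D3(BJ)/def2-SVP, in the gas phase; for either member a barrier is the height above the reactant at its lowest located minimum; 298.15 K and 1 atm, ideal gas, are the conditions of the free energies.

The (trimethylsilyl)methyl member's barrier stands at 55.0 kcal/mol and the 2-chlorophenyl member's at 50.8 kcal/mol in electronic energy: the 2-chlorophenyl member has the lower one, by 4.2 kcal/mol.

In free energy the calculation gives 50.6 kcal/mol for the (trimethylsilyl)methyl member and 45.9 kcal/mol for the 2-chlorophenyl member; the gap is 4.7 kcal/mol, and the lower barrier is the 2-chlorophenyl member's.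

The (trimethylsilyl)methyl member's barrier moves by -4.4 kcal/mol from electronic energy to free energy, the 2-chlorophenyl member's by -4.9 kcal/mol; the gap, the 2-chlorophenyl member's barrier less the (trimethylsilyl)methyl member's, goes from -4.2 kcal/mol to -4.7 kcal/mol: a move of 0.5 kcal/mol.

Taking the counted pairs of the class together, 86 pairs of 41 reactions, the median size of a barrier's move is 5.6 kcal/mol, that of a gap's move 0.5 kcal/mol; 1.2 kcal/mol or less holds for eight of ten gaps; among the 29 pairs with a called gap in electronic energy the order is the same in free energy for 28, the other way round for none and too close to call for 1; the count holds this pair too.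

With a further pair of the class in view, the estimate of the gap in free energy is the gap in electronic energy, to within 1.2 kcal/mol in eight cases of ten; a single barrier is another matter: its median move, 5.6 kcal/mol, is at least twice the gap's, 0.5 kcal/mol; how true the harmonic treatment is lies outside these numbers.

Here the gap moves by 0.5 kcal/mol and so lies within the 1.2 kcal/mol that eight of ten keep; the 2-chlorophenyl member has the lower barrier in electronic energy and in free energy alike: the order holds.

How often such an estimate holds was counted on some computed cases of the class; for further cases it may hold less often.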